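`C[CH:3]([NH:6]/[N:9]=[CH:2]/O)[CH3:7]>>C[CH-:3]/[NH+:6]=[N:9]\[C@@H:2](O)[CH3:7]`

Of the three places along the path, is the carbon of the migrating methyl group most negative at the transition state?

As drawn, the reactant is a hydrazone: an isopropyl group on an amine nitrogen, which is joined to an imine nitrogen, whose carbon bears a hydroxyl group. One methyl group leaves the isopropyl carbon and lands on the hydroxyl-bearing carbon. C3-C7 breaks and C7-C2 forms.

The IAO charges on the labelled atoms, at B3LYP-D3(BJ)/def2-SVP, in e, each at the reactant end of the path, at the transition state and at the product end: C3 0.01, -0.05, -0.16; C7 -0.40, -0.52, -0.40; C2 0.15, 0.19, 0.21; N9 -0.25, -0.33, -0.38; N6 -0.26, -0.08, 0.02.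

C7 is the carbon of the methyl group that changes its place, bonded to C3 in the reactant and to C2 in the product. In the calculation, C7 is more negative at the transition state than at either end of the path: by 0.12 e than at the reactant end, by 0.12 e than at the product end.

N6 is the nitrogen that bears a hydrogen, set between the isopropyl carbon C3 and the imine nitrogen N9, and it is drawn with a positive formal charge in the product. The computed charges show that among the labelled atoms N6 has become more positive by 0.18 e on the way to the transition state, more than any other.

Bond by bond, the Wiberg order (IAO basis, at B3LYP-D3(BJ)/def2-SVP) at the reactant end of the path, the transition state, the product end: C7-C2 0.01, 0.45, 0.99; C3-C7 1.00, 0.40, 0.02; C3-N6 0.98, 1.32, 1.45; C2-N9 1.78, 1.41, 1.03.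

The methyl carbon C7 is an end of both C3-C7 and C7-C2. By the computed orders, among the bonds that form or break the one furthest along at the transition state is C3-C7, which breaks, at 61% of its change in bond order; the one least far along is C7-C2, which forms, at 45%.

A synchronicity of 1 would mean that the bonds that form or break (C7-C2 and C3-C7) have all gone through the same share of their change in bond order at the transition state; it is 0.85, and the bonds that only change their order are not counted in it.

Reactant end of the path, transition state, product end: in that order, the sum of the Wiberg orders of the changing bonds that end at one atom: C7 (C7-C2 and C3-C7): 1.01, 0.85, 1.01, the transition state's the lowest of the three.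

Where a labelled atom with two or more changing bonds is more negative at the transition state than at either end of the path, the sum of these bonds' orders is lowest at the transition state, by 0.10 or more against both ends, in 95 of every 100 such atoms in the steps computed for this set as this one was, neither lowest nor highest by that much in 5, and highest in 0; C7 belongs to the 95 with the lowest sum at the transition state.

For the passage of the methyl group from C3 to C2 the calculation gives a barrier of 68.0 kcal/mol in electronic energy above the minimum at the reactant end of the path at ωB97M-V/def2-TZVP//B3LYP-D3(BJ)/def2-SVP in the gas phase.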